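`O=[N+]([O-])c1ccc(-c2cn[c:9]([N:2]=[N+:1]=[N-:3])[n:7]c2)cc1`

What is the barrier of this step at two levels of theory, where does the step stand among its class, and what allowance does a next step of the class call for?

The drawing puts an azide group on C9 of a pyrimidine ring, with the ring nitrogen N7 next to C9: `O=[N+]([O-])c1ccc(-c2cn[c:9]([N:2]=[N+:1]=[N-:3])[n:7]c2)cc1>>O=[N+]([O-])c1ccc(-c2cn[c:9]3[n:2][n:1][n:3][n:7]3c2)cc1`. The step drawn here, read from left to right, is an azide-tetrazole ring closure.

The second neighbour of C9 is a ring nitrogen that carries no label. Across the pyrimidine ring from C9 stands a para-nitrophenyl group. The azide chain runs from C9 through N2 and N1 to N3: N2 is bonded to C9 and doubly bonded to N1, N1 carries a formal plus charge, and the terminal N3 carries a formal minus charge. In the reactant N7 has two ring bonds and no third neighbour. The new bond is N7-N3, which forms between the terminal azide nitrogen and the ring nitrogen beside C9. C9-N2 gains double-bond character. The product carries a five-membered tetrazole ring fused to the six-membered ring. Its ring atoms are C9, N2, N1, N3 and N7; C9 and N7 belong to both rings, N7 now bears three ring bonds, and none of these atoms has a formal charge.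

Counted from the reactant at its lowest located minimum: electronic energies, gas phase, geometries from B3LYP-D3(BJ)/def2-SVP throughout. From M06-2X/def2-TZVP to ωB97M-V/def2-TZVP this step's barrier goes from 28.1 kcal/mol to 24.5 kcal/mol: by -3.6 kcal/mol. The moves of 430 steps computed alike in its class have the median -3.4 kcal/mol; the middle eight tenths reach from -3.6 kcal/mol to -2.9 kcal/mol: this step lies at the lower edge of that span. The ωB97M-V/def2-TZVP barrier of a next step computed alike is estimated from its M06-2X/def2-TZVP barrier by adding the class's median, and 0.5 kcal/mol is the allowance: among the steps counted the allowance covered eight of ten or more. With nothing added this step's barriers at M06-2X/def2-TZVP and at ωB97M-V/def2-TZVP lie 3.6 kcal/mol apart; the sum with the median, 24.7 kcal/mol, is 0.2 kcal/mol off, within the allowance. The 430 steps counted include this step.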